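`CC(C)[C:5](=[O:1])[SiH3:7]`

Si7-O1 has to be made and Si7-C5 has to be broken, and the reaction as drawn puts both in front of you: `CC(C)[C:5](=[O:1])[SiH3:7]>>CC(C)[C:5][O:1][SiH3:7]`. The step drawn here, read from left to right, is a 1,2-shift of silicon from carbon to oxygen in an acylsilane. Start with the reactant, `CC(C)[C:5](=[O:1])[SiH3:7]`. What is it? It is one small open-chain molecule with no ring anywhere in it, and its centre is C5. C5 has three neighbours: O1 through a double bond, Si7 through a single bond, and an isopropyl group through a single bond. The central carbon of that group bears two methyl groups and one hydrogen. What sits on silicon? Si7 bears three hydrogens, and C5 is its fourth neighbour. And on oxygen? O1 has C5 as its one neighbour, and it bears no hydrogen. No atom carries a formal charge on either side of the arrow. Which atoms take part, then? There are three: C5, O1 and Si7. The isopropyl group stays on C5 throughout, and the three hydrogens stay on Si7. Nothing joins from outside and nothing leaves: one molecule stands on the left of the arrow and one on the right. What happens between C5 and O1? C5-O1 drops to a single bond. Now you can read the product, `CC(C)[C:5][O:1][SiH3:7]`, by what is new in it. The new bond is Si7-O1, so O1 now bears C5 and Si7, Si7 bears O1 and its three hydrogens, and C5 bears O1 and the isopropyl group, two neighbours as drawn.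

Gas phase, electronic energies, barriers from the reactant at its lowest located minimum; the geometries come from B3LYP-D3(BJ)/def2-SVP. This step's barrier is 30.3 kcal/mol at M06-2X/def2-TZVP and 30.2 kcal/mol at ωB97M-V/def2-TZVP: it moves by -0.1 kcal/mol. In its class, 81 steps computed alike, the same change comes to -0.2 kcal/mol in the median and to between -0.4 kcal/mol and +0.1 kcal/mol in eight of ten: this step lies inside that span. A small median move, -0.2 kcal/mol: what counts on a next step of this class computed alike is the allowance, 0.3 kcal/mol around the barrier at M06-2X/def2-TZVP with the median added: it held in eight of ten or more of these steps. On this step itself 30.3 kcal/mol with the median added gives 30.1 kcal/mol, 0.1 kcal/mol from the 30.2 kcal/mol at ωB97M-V/def2-TZVP: within that allowance; without the median added the miss is 0.1 kcal/mol; this step is one of the 81 steps counted.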